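Which bonds change in this step, you ask? Here it is: `[Pd:1]([CH2:6][CH2:5]c1cccc(-c2nc(C(N3CCOCC3)=O)cs2)c1F)(<-[P:2](C(C)(C)C)(c1c(cccc1)-c1ccccc1)C(C)(C)C)[Br:3]>>[PdH:1]<-1(<-[CH:5](=[CH2:6]1)c1c(F)c(-c2scc(n2)C(=O)N2CCOCC2)ccc1)([Br:3])<-[P:2](C(C)(C)C)(c1ccccc1-c1ccccc1)C(C)(C)C` By the drawing, Pd1-H5 forms, and C5-H5 breaks; C5 joins Pd1 as part of the bound alkene. What happens here is a beta-hydride elimination at palladium. In the starting complex Pd1 carries a biphenylyl di-tert-butylphosphine and bromide. The origin of both geometries and energies is OrbMol v2, which is a neural network potential. The drawing leaves it out, but at the start H5 and C5 are already held by Pd1, an agostic contact. Pd1 also holds an alkyl chain that runs from C6 to C5, and C5 carries a fluorinated benzene ring, which also holds a thiazole ring bearing a morpholine amide. At the start C6 stands across Pd1 from P2, at the end the former H5 from Br3, and no rearranged form was computed.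

The forecaster, who saw the drawing, the kind of step and a note on the starting form, and no number, reasoned that the agostic start had already stretched the carbon-hydrogen bond and built much of the metal-hydrogen contact, leaving little reorganisation and a small barrier. It judged that C6, opposite the phosphine, faced a strong donor, which weakened its bond to Pd1 and helped that carbon slip toward a side-on hold, while the bromide, a weak opposing group whose electrons eased the electron-poor metal, seemed able to tolerate a hydride forming across from it. The bulky phosphine, in its view, kept the metal low-coordinate, with the pendant ring perhaps adding some contact, and its bulk only slightly disfavoured the tighter alkene hydride. It noted that C5 was benzylic, which made the new alkene conjugated with the aryl ring, that the fluorine and the electron-poor thiazole made that alkene a somewhat better acceptor, and that the remote amide had little direct effect. Trading a strong carbon-hydrogen bond for a metal hydride and a side-on alkene, offset by conjugation, led it to a small barrier and a product slightly uphill. It pictured a late, product-like saddle, with Pd1-H5 almost formed and C5-H5 already broken.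

Now for the calculation. OrbMol v2 was fitted to ωB97M-V/def2-TZVPD; a small network trained at this level on like steps corrected the electronic energies. Take the energies first. Energies are gas-phase electronic energy, measured from the first minimum. The step crosses a barrier that comes to 1.7 kcal/mol. The barrier belongs to a single initial conformer. The guess for the barrier, 5.0 kcal/mol, lay 3.3 kcal/mol too high. The end lies 3.2 kcal/mol below the start. The guess for end minus start, 3.0 kcal/mol, lay 6.2 kcal/mol too high. One barrier of the step, forward or back, is near the error of the method. Electronic energies contain no zero-point energy, while a hydrogen moves in this step.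

Next, follow the moving hydrogen. C5-H5 runs from 1.21 Å in the reactant form to 1.62 Å at the saddle. The guess of 1.50 Å for C5-H5 at the saddle point proved 0.12 Å too short. Pd1-H5 is 1.55 Å in the transition structure and 1.52 Å in the product form. On Pd1-H5 in the transition state the forecaster said 1.58 Å, which is 0.03 Å too long. The atoms around it complete the picture. Pd1-C5 moves from 2.31 Å in the reactant form to 2.27 Å at the transition state. At the transition state Pd1-C6 reads 2.14 Å; it is 2.02 Å in the reactant form and 2.35 Å in the product form. In the reactant form C6-C5 is 1.47 Å, at the transition state 1.40 Å, in the product form 1.35 Å. In the reactant form Pd1-P2 is 2.43 Å, at the transition state 2.35 Å, in the product form 2.28 Å. In the reactant form Pd1-Br3 is 2.46 Å, at the saddle point 2.52 Å, in the product form 2.56 Å.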